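What changes in each of the two reactions drawn below, and where do they stand side by side once the calculation has gone through them?

The first reaction starts from `C1[C@H:8]2[C@H:11]3N[C@H:4]3[C@@:7]12[CH3:1]`, a tricyclic amine. Its core is a four-membered carbon ring made of C7, C8, C11 and C4. A three-membered carbon ring of C7, C8 and an unlabelled methylene carbon shares the C7-C8 bond with that core. A three-membered ring of C11, C4 and the nitrogen shares the C11-C4 bond with it. C7 also carries a methyl group: C1 is its carbon, and H1 is one of its three hydrogens. The hydrogens of this molecule sit on the methyl carbon, the unlabelled methylene carbon, C8, C11, C4 and the nitrogen.

The second reaction starts from `N/[C:12](O)=[CH:5]/[C:9]([CH:15]=O)=[CH2:14]`, an open chain. C12 carries an amino group and a hydroxy group and is double-bonded to C5. C5 bears one hydrogen and is joined to C9. C9 carries a formyl group, whose carbon is C15, and is double-bonded to the methylene carbon C14. The hydrogens here sit on the amino nitrogen, the hydroxy oxygen, C5, C15 and C14.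

The first reaction ends at `C1[CH:8]=[CH:11]N[CH2:4][C:7]1=[CH2:1]`, a six-membered ring with one nitrogen in it and a methylene group standing outside the ring. Read against the tricycle, C1-H1 breaks and C4-H1 forms: H1 moves from the methyl carbon to C4. C7-C8 breaks, which opens the three-membered carbon ring and the four-membered ring. C11-C4 breaks, which opens the ring that holds the nitrogen. C1-C7 rises to a double bond, and C8-C11 rises to a double bond. C4 keeps its bonds to the nitrogen and to C7, and the unlabelled methylene carbon keeps its bonds to C7 and C8. The new ring can be traced from C7 through the unlabelled carbon, C8, C11, the nitrogen and C4 back to C7. In the calculation the reacting atoms C1, C7, C8, C11, C4 and H1 form a ring of six atoms at the transition state.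

The second reaction ends at `N[C@:12](O)([CH:15]=O)[CH:5]=[C:9]=[CH2:14]`, which is again an open chain. C9-C15 breaks and C12-C15 forms: the formyl group moves from C9 to C12. C9-C5 rises to a double bond, and C12-C5 drops to a single bond. The amino and hydroxy groups stay on C12, which now bears four different groups and is a stereocentre as drawn. C5, C9 and C14 now make a run of three carbons joined by two double bonds, with C9 in the middle.

The drawings show some common ground. Each reaction keeps all its atoms, each holds one nitrogen, and each ends with a methylene group on a double bond. They part in much else. The first reaction goes from three rings to one, while the second reaction has no ring at either end. Three bonds break and one forms in the first reaction, and one breaks and one forms in the second reaction. Oxygen appears in the second reaction alone. What travels is a hydrogen atom in the first reaction and a formyl group in the second reaction.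

Side by side, one or more of the bonds that form or break in the first reaction end at a hydrogen atom, in the second reaction none does; both start from one molecule and end as one; the two are paired because their electronic barriers lie within 5.0 kcal/mol, their heavy atoms within three, they share no molecule and are not of one class.

All barriers here stand at ωB97M-V/def2-TZVP on geometries from B3LYP-D3(BJ)/def2-SVP in the gas phase; each barrier is counted from the minimum at the reactant end of the path.

Temperature 298.15 K; zero-point and thermal terms from a frequency calculation at B3LYP-D3(BJ)/def2-SVP.

From electronic energy to free energy, the first reaction's barrier in kcal/mol reads 86.9 (electronic energy), 82.4 (zero-point energy added), 82.3 (enthalpy), 82.6 (free energy, harmonic, 1 atm), 82.6 (free energy, low modes after Grimme, 1 M).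

The barrier of the second reaction, kind by kind, in kcal/mol: 86.5 (electronic energy), 83.4 (with zero-point energy), 83.6 (enthalpy), 83.6 (free energy, harmonic, 1 atm), 83.5 (free energy, low modes after Grimme, 1 M).

A move of the standard state from 1 atm to 1 M changes neither free-energy barrier: one species goes in and one saddle point comes out in each reaction.

What is left of the last step once the standard state is set aside, 0.0 in the first reaction and -0.1 kcal/mol in the second, is the low modes' treatment after Grimme.

The two barriers lie within 1.0 kcal/mol of each other at both ends of the series, in electronic energy and in free energy (low modes after Grimme, 1 M).

Zero-point energy changes the first reaction's barrier less the second's by -1.4, the step to enthalpy by -0.3, the step to free energy by +0.3 and the last step by +0.1 kcal/mol: -1.3 kcal/mol in all, from +0.4 kcal/mol in electronic energy to -0.9 kcal/mol in free energy (low modes after Grimme, 1 M); a plus raises the first reaction's barrier against the second's.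

Of the four steps zero-point energy moves the gap most; in 74 of every 100 pairs of this kind (a hydrogen at the changing bonds in one reaction alone; both from one molecule to one) chosen as this one is, computed alike, in which one step leads at all, the same step leads.

Adding zero-point energy moves the first reaction's barrier by -4.5 and the second reaction's by -3.1 kcal/mol: the first reaction's step is the lower.

C1-H1, which breaks, sits in the methyl group on C7 of the tricyclic amine as drawn.

Counted off the drawings, the first reaction has nine bonds to hydrogen at its start and the second seven.

The first reaction has nine modes above 2,500 cm-1 in the reactant and eight at the saddle point; the second has seven and seven; in both the first count equals the number of bonds to hydrogen atoms; C1-H1, the one bond to hydrogen that breaks in the first reaction, stands beside one such mode that is missing at its saddle point; the second reaction has no bond to hydrogen that breaks and keeps every such mode.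

The modes above 2,500 cm-1 move the first reaction's barrier by -4.6 and the second's by +0.5 kcal/mol: the first reaction's part is the lower; all other modes together move the first's by +0.1 and the second's by -3.6 kcal/mol.

As in 79 of 100 pairs of this kind, the reaction with a hydrogen among the atoms whose bonds form or break has the lower zero-point step; this share is counted over all pairs of the kind, and asks only which zero-point step is the lower.

The modes above 2,500 cm-1 are the stretches of the bonds to hydrogen; in the first reaction the hydrogen whose bond breaks has no such stretch at the saddle point, and that stretch's zero-point energy comes off the barrier; the modes above 2,500 cm-1 put 5.1 kcal/mol between the two zero-point steps, and all other modes together close 3.7 kcal/mol of that gap again.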